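Start with what sits on the reacting atoms in `CC(=O)/[CH:4]=[N+:5](/C)[O-:1].CC(=O)N[CH:7]=[CH2:8]>>CC(=O)N[C@@H:7]1[C@H:4](C(C)=O)[N:5](C)[O:1][CH2:8]1`. In the left-hand molecule, C4 carries an acetyl group and one hydrogen and is double-bonded to N5. N5 carries a methyl group and O1, with a formal positive charge on N5 and a formal negative charge on O1. In the alkene, C7 carries the acetamido group and C8 is a methylene end. What has to change? You can read that off the drawing. C4-C7 forms, and O1-C8 forms. C4-N5 drops to a single bond, and C7-C8 drops to a single bond. The product holds a five-membered ring of C4, N5, O1, C8 and C7.

The step drawn here, read from left to right, is a 1,3-dipolar cycloaddition of a nitrone to an alkene.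

Where do the structures come from? The saddle point and the minima on both sides were optimised at B3LYP-D3(BJ)/def2-SVP in the gas phase, and each remaining level you meet today is a single point on those structures. That leaves you two open questions. What barrier does each level give? And how far does each value stand from the one at the geometry's own level?

What follows is electronic energy at B3LYP-D3(BJ)/def2-SVP in the gas phase, with each barrier counted from the separated molecules, wherever nothing else is named.

How high is the saddle point, then? Computed at the geometry's own level, the step has a barrier of 10.4 kcal/mol in electronic energy above the separated molecules at B3LYP-D3(BJ)/def2-SVP in the gas phase. Which level comes next? Take the one that differs in basis set alone, and you read a barrier of 10.3 kcal/mol in electronic energy above the separated molecules at B3LYP-D3(BJ)/6-31G(d)//B3LYP-D3(BJ)/def2-SVP in the gas phase. Stay with that basis set for the next name on your list, and the step has a barrier of 20.9 kcal/mol in electronic energy above the separated molecules at B3LYP/6-31G(d)//B3LYP-D3(BJ)/def2-SVP in the gas phase. Turn to a second functional, and you meet a barrier of 9.6 kcal/mol in electronic energy above the separated molecules at PBE0-D3(BJ)/def2-SVP//B3LYP-D3(BJ)/def2-SVP in the gas phase.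

Now the two ends of the step. Where does the product lie? You start from a -24.3 kcal/mol reaction energy in electronic energy between the separate, relaxed molecules of the two sides at B3LYP-D3(BJ)/def2-SVP in the gas phase. The second basis set gives a -25.9 kcal/mol reaction energy in electronic energy between the separate, relaxed molecules of the two sides at B3LYP-D3(BJ)/6-31G(d)//B3LYP-D3(BJ)/def2-SVP in the gas phase. The next name on your list gives a -17.4 kcal/mol reaction energy in electronic energy between the separate, relaxed molecules of the two sides at B3LYP/6-31G(d)//B3LYP-D3(BJ)/def2-SVP in the gas phase. The second functional gives a -31.4 kcal/mol reaction energy in electronic energy between the separate, relaxed molecules of the two sides at PBE0-D3(BJ)/def2-SVP//B3LYP-D3(BJ)/def2-SVP in the gas phase.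

What about the shifts in the barrier? Take them in the same order as before. Begin with the basis set: in electronic energy in the gas phase, the change from B3LYP-D3(BJ)/def2-SVP to B3LYP-D3(BJ)/6-31G(d)//B3LYP-D3(BJ)/def2-SVP moves the barrier, counted from the separated molecules, by 0.1 kcal/mol: the two values count as about the same. For the next name, in electronic energy in the gas phase, the change from B3LYP-D3(BJ)/def2-SVP to B3LYP/6-31G(d)//B3LYP-D3(BJ)/def2-SVP raises the barrier, counted from the separated molecules, by 10.5 kcal/mol. For the second functional, in electronic energy in the gas phase, the change from B3LYP-D3(BJ)/def2-SVP to PBE0-D3(BJ)/def2-SVP//B3LYP-D3(BJ)/def2-SVP moves the barrier, counted from the separated molecules, by 0.8 kcal/mol: the two values count as about the same.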